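In `[CH2:4]=[CH2:6].C[O:2][C:8](C)(C)[NH2:1]>>C[C:8](C)=[NH:1].C[O:2][CH2:6][CH3:4]`, the bonds to be made are C4-H1 and C6-O2, and the bonds to be broken are H1-N1 and O2-C8. Read from the drawing, the step moves two atoms: H1 passes from N1 to C4, and O2, with its methyl group, passes from C8 to C6. C8-N1 rises to a double bond, and C6-C4 drops to a single bond. C8 keeps its two methyl groups throughout. At the saddle point the reacting atoms form a ring of six atoms.

That saddle point and the minima on both sides were optimised at B3LYP-D3(BJ)/def2-SVP. This level alone located the structures; each further level discussed in this case is a single point on them. Three questions are open. How high is the barrier at the level of the optimisation, and what reaction energy goes with it? What does the dispersion term contribute to that barrier? What do the further levels give for both quantities, and how large is each shift in the barrier?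

What follows is electronic energy at B3LYP-D3(BJ)/def2-SVP in the gas phase wherever nothing else is named, with each barrier counted from the separated molecules. For the saddle point, the calculation gives a barrier of 47.6 kcal/mol in electronic energy above the separated molecules at B3LYP-D3(BJ)/def2-SVP in the gas phase. The step as a whole comes with a reaction energy of -6.4 kcal/mol in electronic energy between the separate, relaxed molecules of the two sides at B3LYP-D3(BJ)/def2-SVP in the gas phase.

The dispersion term is the natural place to begin. Removing it while keeping the optimised structures gives a barrier of 54.3 kcal/mol in electronic energy above the separated molecules at B3LYP/def2-SVP//B3LYP-D3(BJ)/def2-SVP in the gas phase. The corresponding figure for the whole step is a reaction energy of -8.5 kcal/mol in electronic energy between the separate, relaxed molecules of the two sides at B3LYP/def2-SVP//B3LYP-D3(BJ)/def2-SVP in the gas phase. Stated as a shift, at B3LYP-D3(BJ)/def2-SVP, in electronic energy, the D3(BJ) dispersion term lowers the barrier, counted from the separated molecules, by 6.7 kcal/mol.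

Two levels remain, and each differs from the level of the optimisation in both functional and basis set. Consider M06-2X/def2-TZVP next. Its single points yield a barrier of 59.5 kcal/mol in electronic energy above the separated molecules at M06-2X/def2-TZVP//B3LYP-D3(BJ)/def2-SVP in the gas phase, and the step as a whole comes to a reaction energy of -4.9 kcal/mol in electronic energy between the separate, relaxed molecules of the two sides at M06-2X/def2-TZVP//B3LYP-D3(BJ)/def2-SVP in the gas phase. The shift in the barrier can be stated directly: set against B3LYP-D3(BJ)/def2-SVP, M06-2X/def2-TZVP//B3LYP-D3(BJ)/def2-SVP raises the barrier, counted from the separated molecules, by 11.8 kcal/mol, both in electronic energy in the gas phase.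

The final level is ωB97M-V/def2-TZVP. Here the single points yield a barrier of 57.9 kcal/mol in electronic energy above the separated molecules at ωB97M-V/def2-TZVP//B3LYP-D3(BJ)/def2-SVP in the gas phase, and the step as a whole comes to a reaction energy of -5.1 kcal/mol in electronic energy between the separate, relaxed molecules of the two sides at ωB97M-V/def2-TZVP//B3LYP-D3(BJ)/def2-SVP in the gas phase. For this last case, set against B3LYP-D3(BJ)/def2-SVP, ωB97M-V/def2-TZVP//B3LYP-D3(BJ)/def2-SVP raises the barrier, counted from the separated molecules, by 10.3 kcal/mol, both in electronic energy in the gas phase.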